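Which bonds have to be made and which broken in `[cH:3]1[cH:8][cH:6][n:9][n:11][cH:2]1.CN(C)/[CH:5]=[CH:10]/C#N>>CN(C)[C@H:5]1[C@@H:6]2[CH:8]=[CH:3][C@@H:2]([N:11]=[N:9]2)[C@@H:10]1C#N`? As drawn, from left to right, this step is a Diels-Alder reaction of an azine with an alkene. C6-C5 and C2-C10 are the two new bonds on the product side, and the drawing marks no link between two atoms as gone. On the left stand two molecules. The first, `[cH:3]1[cH:8][cH:6][n:9][n:11][cH:2]1`, is pyridazine, a six-membered ring of four carbons and two adjacent nitrogens; around the ring run C2, C3, C8, C6, N9 and N11, and each of the four carbons carries one hydrogen. The second, `CN(C)/[CH:5]=[CH:10]/C#N`, is an open-chain alkene. Its C5 bears a dimethylamino group and one hydrogen, its C10 a cyano group and one hydrogen, and these two groups stand trans across the C5-C10 double bond. On the right stands one molecule, `CN(C)[C@@H:5]1[C@@H:10](C#N)[C@H:2]2[CH:3]=[CH:8][C@@H:6]1[N:9]=[N:11]2`, a bicycle whose bridgeheads C6 and C2 are linked by three bridges of two atoms each: N9-N11, C8-C3 and C5-C10. C5-C10 drops to a single bond. The product is drawn with N9-N11 and C3-C8 as double bonds, and with C6-N9, N11-C2, C8-C6 and C3-C2 as single bonds. C5, C10, C6 and C2 are drawn as stereocentres. Both levels are run on one set of geometries, from B3LYP-D3(BJ)/def2-SVP; each reaction energy is taken between the separate, relaxed molecules of the two sides; electronic energies in the gas phase are used throughout. From M06-2X/def2-TZVP to ωB97M-V/def2-TZVP this step's reaction energy goes from 4.6 kcal/mol to 0.6 kcal/mol; that is a shift of -4.0 kcal/mol. For this class (586 counted steps), the median shift is -3.1 kcal/mol and eight of ten fall between -3.7 kcal/mol and -2.6 kcal/mol; this step is among those counted and lies under that span. As to a further step of the class, its reaction energy at M06-2X/def2-TZVP less 3.1 kcal/mol stands for the one at ωB97M-V/def2-TZVP, give or take 0.6 kcal/mol, as far as that span reaches from the median; the margin is on the shift between the two levels alone, not on how accurate either level is. On this step: 4.6 kcal/mol less 3.1 kcal/mol gives 1.5 kcal/mol; the value computed at ωB97M-V/def2-TZVP is 0.6 kcal/mol; the two values lie 0.9 kcal/mol apart, outside the margin.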